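`[CH:6]#[N+:3][CH2-:7].CO[CH:8]=[CH2:1]>>CO[C@@H:8]1[CH:6]=[N:3][CH2:7][CH2:1]1`

`[CH:6]#[N+:3][CH2-:7].N#CC[CH:8]=[CH2:1]>>N#CC[C@H:8]1[CH:6]=[N:3][CH2:7][CH2:1]1`

As drawn, from left to right, either reaction is a 1,3-dipolar cycloaddition of a nitrile ylide to an alkene.

The single change between the two structures is the group on C8. The methoxy member carries a methoxy group there, its oxygen bonded straight to C8; the cyanomethyl member carries a cyanomethyl group, a methylene bonded to C8 and ending in a cyano group. Everything else in the drawings is identical. The nitrile ylide is a chain of three atoms: C6, a terminal carbon with one hydrogen, triply bonded to the positively charged N3, and then C7, a methylene with the negative charge. The alkene has C8 as its substituted end and C1 as its unsubstituted methylene end. In both members two bonds form, C6-C8 and C7-C1, and C8-C1 drops to a single bond. C8 gains a bond, so the changed group sits directly on a reacting atom. Each product is a five-membered ring of C8, C6, N3, C7 and C1, with C6 doubly bonded to N3 and the group still on C8.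

No structure is optimised anew for either level: the geometries are those of B3LYP-D3(BJ)/def2-SVP; no lower barrier is named where the two lie within 1.0 kcal/mol; both members' barriers are counted from the separated molecules; every barrier below is an electronic energy in the gas phase.

The methoxy member's barrier stands at 11.7 kcal/mol and the cyanomethyl member's at 4.9 kcal/mol at M06-2X/def2-TZVP: the cyanomethyl member has the lower barrier, by 6.8 kcal/mol.

The methoxy member comes to a barrier of 11.5 kcal/mol at ωB97M-V/def2-TZVP, the cyanomethyl member to one of 5.0 kcal/mol; between the two lies a gap of 6.5 kcal/mol, the cyanomethyl member being the lower.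

The methoxy member's barrier moves by -0.2 kcal/mol from M06-2X/def2-TZVP to ωB97M-V/def2-TZVP, the cyanomethyl member's by +0.1 kcal/mol; the cyanomethyl member's barrier less the methoxy member's makes a gap of -6.8 kcal/mol before the change and of -6.5 kcal/mol after, a move of 0.3 kcal/mol.

Among 177 counted pairs that 187 reactions of the class form, a gap moves by 0.2 kcal/mol in the median where a barrier moves by 0.2 kcal/mol (sizes alone), and by 0.4 kcal/mol or less in eight pairs of ten; taken over the 133 pairs whose gap is called at M06-2X/def2-TZVP: the same order at ωB97M-V/def2-TZVP in 129, the other order in none, too close to call in 4; the class's count takes in this pair too.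

When a further pair of the class is taken up, the gap at M06-2X/def2-TZVP carries over to ωB97M-V/def2-TZVP as it is, within 0.4 kcal/mol in eight cases of ten; a single barrier moves no further here than a gap: 0.2 kcal/mol in the median against 0.2 kcal/mol; how true either level is lies outside these numbers.

Worked on this pair: a move of 0.3 kcal/mol, within the allowance of 0.4 kcal/mol; the pair's order holds: the cyanomethyl member has the lower barrier at M06-2X/def2-TZVP and at ωB97M-V/def2-TZVP.

How often such an estimate holds was counted on some computed cases of the class; for further cases it may hold less often.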